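Where between reactants and product does the saddle point of this step sit? We put the step on the board: `[CH:5]#[N+:3][S-:7].C1C[C:8](=[O:6])CCO1>>C1C[C:8]2(CCO1)[S:7][N:3]=[CH:5][O:6]2`. As drawn, from left to right, this step is a 1,3-dipolar cycloaddition of a nitrile sulfide to a carbonyl group. Partner A is `[CH:5]#[N+:3][S-:7]`, which bears N3, C5 and S7, and partner B is `[O:6]=[C:8]1CCOCC1`, which bears O6 and C8.

We start with what the drawing tells us. In partner A, C5 carries one hydrogen and a triple bond to N3, and N3 carries S7; the formal positive charge stands on N3 and the formal negative charge on S7. Partner B is a six-membered ring with an oxygen in the ring and a carbonyl group opposite it. O6 and C8 are the atoms of that carbonyl group, and C8 has a methylene group on each side. Two bonds form: C5-O6 and S7-C8. O6-C8 drops to a single bond, and C5-N3 goes from triple as drawn to double as drawn. So we have three things to ask. Do these changes come in one stage? Which partner gives electrons? What does it cost to bend each partner into shape?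

We look at the target geometry. The product has a C5-O6 distance of 1.35 Å at the product end of the path and an S7-C8 distance of 1.88 Å. The optimised saddle point has C5-O6 at 1.95 Å and S7-C8 at 2.67 Å at the transition state. Now we want the bonding there. Bond orders are Wiberg bond orders in the IAO basis and charges are IAO charges, at B3LYP-D3(BJ)/def2-SVP. The bond order of C5-O6 at the transition state, 0.32, and that of S7-C8, 0.30, are about the same. The two drawn multiple bonds stand at a bond order of 2.29 for C5-N3 at the transition state and a bond order of 1.53 for O6-C8. The two forming bonds have made 31% of their change in bond order on average. That places our saddle point: this is an early transition state. And for the path as a whole, along the path the bonds change in one stage.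

On the electrons, partner A has given up 0.07 e of charge at the transition state, and partner B has taken up 0.07 e of charge at the transition state. The frontier orbitals of the separate partners speak to the same question: the gap from the HOMO of partner B to the LUMO of partner A at B3LYP-D3(BJ)/def2-SVP, 6.1 eV, is larger than the gap from the HOMO of partner A to the LUMO of partner B at B3LYP-D3(BJ)/def2-SVP, 5.5 eV.

Now we turn to energies. What follows is electronic energy at ωB97M-V/def2-TZVP on geometries from B3LYP-D3(BJ)/def2-SVP in the gas phase, with each barrier counted from the separated molecules, wherever nothing else is named. What about the bending? The electronic distortion energy of partner A at B3LYP-D3(BJ)/def2-SVP in the gas phase, 17.6 kcal/mol, is larger than that of partner B, 7.6 kcal/mol. In the calculation, the partners then meet with an electronic interaction energy of -19.0 kcal/mol between the two distorted partners at the transition state at B3LYP-D3(BJ)/def2-SVP in the gas phase. How high is the step? The calculation gives a barrier of 8.6 kcal/mol at ωB97M-V/def2-TZVP//B3LYP-D3(BJ)/def2-SVP in the gas phase, in electronic energy, above the separated molecules. Where does it end? The path closes with a -41.9 kcal/mol reaction energy at ωB97M-V/def2-TZVP//B3LYP-D3(BJ)/def2-SVP in the gas phase, in electronic energy, between the separate, relaxed molecules of the two sides.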